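`C[B@H-:7](CC#N)[N+:4](C)=[CH2:9]`

B7 carries H7 beside a methyl group and a cyanomethyl group, and N4 carries C9 beside a methyl group: `C[B@H-:7](CC#N)[N+:4](C)=[CH2:9]>>C[B:7](CC#N)[N:4](C)[CH3:9]`. The step drawn here, read from left to right, is a hydride shift from boron to carbon in the Lewis adduct of a borane and an imine. The step starts from the Lewis adduct of the borane and the imine, and the B-N bond stays; the saddle point and the path are computed here for that adduct alone, in the gas phase. The reactant, `[CH2:9]=[N+:4](C)[B@H-:7](C)CC#N`, is one molecule with two formal charges, minus on B7 and plus on N4. N4 and C9 share a double bond, and C9 is a methylene end with two hydrogens of its own. H7 is the one hydrogen on B7. The cyano group stands one carbon away from B7, at the end of the cyanomethyl group. The product, `C[B:7](CC#N)[N:4](C)[CH3:9]`, is also one molecule, and it is neutral, with no formal charge on B7 or on N4. The one new bond is H7-C9, and B7-H7 is lost. C9-N4 drops to a single bond. C9 now carries three hydrogens and has become a second methyl group on N4. Everything here is at B3LYP-D3(BJ)/def2-SVP in the gas phase, the geometries and harmonic frequencies too; both reaction energies are taken between the reactant and the product, each at its lowest located minimum, the reactant side's energy being taken off the product side's; throughout this class one molecule becomes another. A correction of +1.2 kcal/mol leads from this step's reaction energy of -28.1 kcal/mol in electronic energy to -26.9 kcal/mol with zero-point energy. Zero-point energy is what vibrations hold even at absolute zero; no molecule is gained or lost here, so the correction reflects stiffer or softer vibrations, not more or fewer of them. Over all 14,077 computed steps in which one molecule becomes another, whatever their class, none larger than 26 non-hydrogen atoms, the correction has a median of 0.0 kcal/mol, and four in five lie between -0.9 kcal/mol and +1.8 kcal/mol; for any such step of a class not counted here the electronic reaction energy stands as the estimate; margin 1.8 kcal/mol. Within the class, over 90 counted steps, the correction has its median at +1.8 kcal/mol; +1.1 kcal/mol to +2.8 kcal/mol holds four of five; this step lies inside that range. Knowing the class sharpens the estimate: add 1.8 kcal/mol to the electronic reaction energy of a further step to reach the one with zero-point energy, margin 1.0 kcal/mol (how far that range reaches from its median); a margin here is on the correction alone, not on the reaction energy's own accuracy. Worked on this step, the rule by the count of molecules keeps -28.1 kcal/mol; computed: -26.9 kcal/mol; 1.2 kcal/mol apart, inside the count's margin of 1.8 kcal/mol. By the class's median, -28.1 kcal/mol plus 1.8 kcal/mol, the estimate for this step is -26.3 kcal/mol: a gap of 0.6 kcal/mol to the computed -26.9 kcal/mol, inside the class's margin of 1.0 kcal/mol; of the two the class's rule lands nearer.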